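Which bonds form and which bonds change, between which labelled atoms, when the two molecules on the left of `O=[C:7]=[CH2:6].O=[C:4]=[CH2:9]>>O=[C:7]1[CH2:6][C:4](=O)[CH2:9]1` join into the one on the right? The reacting atoms of `O=[C:7]=[CH2:6]` are its carbonyl carbon C7 and its methylene end C6, and those of `O=[C:4]=[CH2:9]` are its carbonyl carbon C4 and its methylene end C9. Each methylene end carries two hydrogens, and no other substituent stands on any of the four reacting atoms. As drawn, from left to right, this step is a [2+2] cycloaddition of two ketenes to a cyclobutane-1,3-dione. The two reactants are one and the same compound, told apart only by their labels. The product side is a single molecule, `O=[C:7]1[CH2:6][C:4](=O)[CH2:9]1`, with a four-membered carbon ring in which carbonyl carbons and methylene carbons alternate. Two bonds are new, and each links the two reactants: C6-C4 joins the methylene end of one to the carbonyl carbon of the other, and C7-C9 does the same in the opposite sense. No atom leaves; C6-C7 drops to a single bond, and C9-C4 drops to a single bond. The two reaction energies told here are taken between the separate, relaxed molecules of the two sides, as the product side's energy less the reactant side's; throughout this class two molecules become one; a single level serves throughout, B3LYP-D3(BJ)/def2-SVP in the gas phase, for geometries and harmonic frequencies too; each species counts as an ideal gas at 1 atm, 298.15 K. This step's reaction energy: -24.3 kcal/mol in electronic energy, -8.1 kcal/mol in free energy; the correction is +16.2 kcal/mol. Two molecules end as one, so free motion has turned into vibration: the entropy term alone comes to +13.0 kcal/mol; the rest of the correction, +3.2 kcal/mol, is zero-point energy and thermal enthalpy. Over 22,021 computed steps of every class in which two molecules become one (up to 28 non-hydrogen atoms), +18.1 kcal/mol is the median correction, and from +16.1 kcal/mol to +19.7 kcal/mol lie four in five; where no class is known, add 18.1 kcal/mol to the electronic reaction energy and keep a margin of 2.0 kcal/mol. The margin is too narrow for some kinds of joining, though, whose correction is only about 15 kcal/mol. Within the class, over 52 counted steps, the correction has its median at +16.6 kcal/mol; +15.8 kcal/mol to +17.3 kcal/mol holds four of five; this step lies inside that range. The finer rule puts the reaction energy in free energy of a further step of the class at its electronic reaction energy plus 16.6 kcal/mol, margin 0.8 kcal/mol (how far that range reaches from its median); both margins are on the correction between the two kinds of energy, neither on the level's own error. For this step the count of molecules alone leads to -6.2 kcal/mol, the calculation to -8.1 kcal/mol: a gap of 1.9 kcal/mol, inside the count's margin of 2.0 kcal/mol. By the class's rule the estimate is -24.3 kcal/mol plus 16.6 kcal/mol, or -7.7 kcal/mol: a gap of 0.4 kcal/mol to the computed -8.1 kcal/mol, inside that rule's margin of 0.8 kcal/mol; here the class's rule comes nearer.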